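The forecaster pictured a diene and a chlorinated double bond tied together by a short tether. The step as drawn, with labels on the reacting atoms, is `C/[C:6]([CH:8]=[CH2:5])=[CH:1]\COC/[CH:9]=[CH:7]/Cl>>C[C:6]1=[CH:8][CH2:5][C@H:7](Cl)[C@H:9]2COC[C@H:1]12`. The step drawn here, read from left to right, is an intramolecular Diels-Alder reaction.

The structures can be read directly. C5, C8, C6 and C1 make up a chain of four carbons, with double bonds at C5-C8 and C6-C1 and a methyl group on C6. A further double bond, C7-C9, carries chlorine on C7. C9 is tied to C1 through a methylene group, the ether oxygen and a second methylene group, three atoms in all. Two bonds form, C5-C7 and C1-C9. C5-C8, C6-C1 and C7-C9 each drop to a single bond, and C8-C6 rises to a double bond. The product holds a six-membered carbon ring fused to a five-membered ring that contains the oxygen. The saddle point considered here has a trans ring fusion.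

The forecaster judged the chlorinated double bond to be weakly activated, since chlorine would withdraw electrons only feebly. The forecaster expected little electronic push from the single methyl group on the diene. The forecaster reasoned that the tether would hold the diene close to the arrangement it needs. The forecaster argued that alignment would be paid for in advance, which should lower the electronic barrier somewhat. The forecaster concluded that these effects would balance at one definite value for the electronic barrier.

The transition state should be uneven, with two forming bonds of different length. The forecaster reasoned that proximity along the tether would make C1-C9 the shorter forming bond. The forecaster expected C5-C7 to be noticeably longer because chlorine on C7 should stabilise developing radical or partial positive character. The forecaster concluded that the transition state would be central.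

With the structures read, the energy of the step is the next matter. For the energies, unless something else is named, an energy here is an electronic energy at PBE0-D3(BJ)/def2-TZVP on geometries from B3LYP-D3(BJ)/def2-SVP in the gas phase and a barrier is counted from the reactant at its lowest located minimum. For the closure of both rings the calculation gives a barrier of 25.0 kcal/mol in electronic energy above the reactant at its lowest located minimum at PBE0-D3(BJ)/def2-TZVP//B3LYP-D3(BJ)/def2-SVP in the gas phase. The blind forecast of 25.0 kcal/mol for the barrier in electronic energy above the reactant at its lowest located minimum at PBE0-D3(BJ)/def2-TZVP//B3LYP-D3(BJ)/def2-SVP in the gas phase was exactly right, which counts as a hit. Across the step as a whole stands a reaction energy that comes to -41.9 kcal/mol in electronic energy between the reactant and the product, each at its lowest located minimum at PBE0-D3(BJ)/def2-TZVP//B3LYP-D3(BJ)/def2-SVP in the gas phase. The path runs in one stage.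

Next comes the geometry of the saddle point itself, beginning with the two forming bonds. The optimised structure has a C5-C7 distance of 2.35 Å at the transition state, the bond that reaches the chlorine-bearing carbon. The forecast of 2.38 Å for C5-C7 was 0.03 Å too long, which counts as a hit. At the tethered end of the diene stands a C1-C9 distance of 2.18 Å. The forecast of 2.15 Å for C1-C9 was 0.03 Å too short, which counts as a hit. C5-C7 at the transition state, 2.35 Å, is longer than C1-C9, 2.18 Å. For scale, these two bonds come to a C5-C7 distance of 1.53 Å at the product end of the path and a C1-C9 distance of 1.53 Å.

For the progress of the bonds, by bond order is meant the Wiberg bond order in the IAO basis, by charge the IAO charge, at B3LYP-D3(BJ)/def2-SVP. The forming pair shows C5-C7 with a bond order of 0.32 at the transition state and C1-C9 with a bond order of 0.35. Three other bonds show C5-C8 with a bond order of 1.56, C6-C1 with a bond order of 1.45 and C7-C9 with a bond order of 1.51. The inner bond of the diene shows C8-C6 with a bond order of 1.33. C5-C7 has covered 32% of the way to its product bond order, and C1-C9 has covered 36% of the way to its product bond order. The calculation reports a synchronicity of 0.94 at the transition state. The two forming bonds have made 34% of their change in bond order on average at the transition state. The blind forecast that the transition state would be central does not hold: the saddle point is early.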